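`C[C:7](=[O:4])[CH:5]=[C:3]=[O:10].C[C:6](c1cccc(Cl)c1)=[O:8]`

The forecaster thought first of the central ketene carbon C3. The step as drawn runs `C[C:7](=[O:4])[CH:5]=[C:3]=[O:10].C[C:6](c1cccc(Cl)c1)=[O:8]>>C[C:7]1=[CH:5][C:3](=[O:10])[O:8][C@:6](C)(c2cccc(Cl)c2)[O:4]1`. The step drawn here, read from left to right, is a [4+2] cycloaddition of an alpha-oxoketene with a carbonyl compound to a 1,3-dioxin-4-one. Partner A is `C[C:7](=[O:4])[CH:5]=[C:3]=[O:10]`, which bears C3, O4, C5, C7 and O10, and partner B is `C[C:6](=[O:8])c1cccc(Cl)c1`, which bears C6 and O8.

The drawing can be read atom by atom. C3 stands between C5 and O10, and C5 carries one hydrogen and links C3 to C7. C7 bears a methyl group and O4. In the ketone, C6 bears a methyl group, the meta-chlorophenyl ring and O8. Two bonds form, O4-C6 and C3-O8. The product ring has six atoms. In that ring C7-C5 rises to a double bond, while O4-C7, C5-C3 and C6-O8 each drop to a single bond.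

The forecaster reasoned that C3 should be strongly electrophilic. It reasoned that O8 could attack C3 in the plane of the ketene, at no out-of-plane cost. The forecaster expected this part of the step to look like a nucleophilic addition. It expected O4 to close onto C6 much later, since C6 should become electrophilic only once O8 had begun to donate into the ketene. The forecaster concluded that C3-O8 should be short at the transition state and that O4-C6 should stay long.

The forecaster then turned its reasoning to the substituents. It thought the acetyl group should make the ketene polarized and reactive. The forecaster reasoned that the aryl ring would weaken both O8 as a donor and C6 as an acceptor through conjugation with the ketone carbonyl, though it was probably mistaken about O8, since such conjugation pushes electron density onto the oxygen. It expected the meta chlorine to make O8 a poorer donor still. The forecaster assumed that the gas phase would offer no stabilization to a polarized transition state. It inferred its figure for the barrier from these points. The forecaster reasoned that one bond largely formed and the other barely begun would average out, and it concluded that the transition state should be central.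

The calculation opens on the geometry, with a C3-O8 distance of 1.97 Å at the transition state. The forecast of 1.80 Å for C3-O8 was 0.17 Å too short. The other new bond comes with an O4-C6 distance of 2.24 Å. The forecast of 2.35 Å for O4-C6 was 0.11 Å too long, which counts as a hit. For scale, the closed ring carries an O4-C6 distance of 1.44 Å at the product end of the path and a C3-O8 distance of 1.39 Å.

Energies come next, and energies are given in electronic energy at ωB97M-V/def2-TZVP//B3LYP-D3(BJ)/def2-SVP in the gas phase, unless something else is named, and a barrier is counted from the separated molecules. The step as a whole has a reaction energy in electronic energy between the separate, relaxed molecules of the two sides at ωB97M-V/def2-TZVP//B3LYP-D3(BJ)/def2-SVP in the gas phase that comes to -28.9 kcal/mol. On the way to the product stands a barrier of 3.7 kcal/mol in electronic energy above the separated molecules at ωB97M-V/def2-TZVP//B3LYP-D3(BJ)/def2-SVP in the gas phase. The blind forecast of 15.0 kcal/mol for the barrier in electronic energy above the separated molecules at ωB97M-V/def2-TZVP//B3LYP-D3(BJ)/def2-SVP in the gas phase was 11.3 kcal/mol too high.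

What goes into that climb? One part is the cost of reshaping the two molecules: the electronic distortion energy of partner A at B3LYP-D3(BJ)/def2-SVP in the gas phase, 14.7 kcal/mol, is larger than that of partner B, 4.4 kcal/mol. Against that cost stands an electronic interaction energy of -21.2 kcal/mol between the two distorted partners at the transition state at B3LYP-D3(BJ)/def2-SVP in the gas phase.

The orbitals of the separate molecules are the next thing to look at. Partner A has the HOMO of partner A at -7.1 eV at B3LYP-D3(BJ)/def2-SVP and the LUMO of partner A at -1.7 eV at B3LYP-D3(BJ)/def2-SVP. Partner B has the HOMO of partner B at -7.0 eV at B3LYP-D3(BJ)/def2-SVP and the LUMO of partner B at -1.9 eV at B3LYP-D3(BJ)/def2-SVP. Across the two pairings, the gap from the HOMO of partner B to the LUMO of partner A at B3LYP-D3(BJ)/def2-SVP, 5.4 eV, is larger than the gap from the HOMO of partner A to the LUMO of partner B at B3LYP-D3(BJ)/def2-SVP, 5.1 eV.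

Charge and bond order remain, and the bond orders are of Wiberg's kind, in the IAO basis and the charges are IAO charges, at B3LYP-D3(BJ)/def2-SVP. Between the molecules, partner B has given up 0.11 e of charge at the transition state, and partner A has taken up 0.11 e of charge at the transition state. For the two new bonds, the calculation has an O4-C6 bond order of 0.14 at the transition state and a C3-O8 bond order of 0.28. Among the bonds of the old skeleton it has an O4-C7 bond order of 1.64, a C5-C3 bond order of 1.46 and a C6-O8 bond order of 1.61. The link between C7 and C5 shows a C7-C5 bond order of 1.19. Measured along the path, O4-C6 stands at 15% of its change in bond order, and C3-O8 stands at 29% of its change in bond order. On average the two forming bonds stand at 22% of their change in bond order. The blind forecast that the transition state would be central does not hold: the saddle point is early.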